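Which bonds must be made and altered in `Fc1ccccc1[C:1]#[N+:9][CH2-:2].Fc1cc(F)cc([C:6]#[N:5])c1>>Fc1cc(F)cc([C:6]2=[N:5][CH2:2][N:9]=[C:1]2c2ccccc2F)c1`, and how is the barrier of this step corrected? Two bonds have to be made, C1-C6 and C2-N5. Nothing has to be broken outright: C6-N5 drops to a double bond from the triple bond drawn in the cyano group. The step drawn here, read from left to right, is a 1,3-dipolar cycloaddition of a nitrile ylide to a cyano group. The ylide is a chain of three atoms: C1, N9 and C2. C1 carries a phenyl ring with one fluorine ortho to it, and a triple bond joins C1 to N9. N9 bears a formal positive charge. C2 is a methylene end with two hydrogens and a formal negative charge, and a single bond ties it to N9. The ylide has no net charge, its two formal charges being opposite. The partner is a benzene ring that carries the cyano group, made up of C6 and N5. Two fluorines stand on that ring, each meta to C6, and N5 is a terminal nitrogen. The product is a neutral five-membered ring of C1, C6, N5, C2 and N9, closed by the new bonds. In it C2 is a methylene carbon between N5 and N9, C1 bears the monofluorinated ring and a double bond to N9, and C6 bears the difluorinated ring and its double bond to N5.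

One level throughout, B3LYP-D3(BJ)/def2-SVP, geometries and harmonic frequencies included; 298.15 K, ideal gases at 1 atm each; in this class two molecules meet at the saddle point; each barrier is taken from the separated molecules. A free energy of activation holds more than the electronic barrier: the changes in zero-point energy and thermal enthalpy, and the entropy change times minus the temperature. +13.3 kcal/mol: that is the correction of this step, whose barrier is 3.0 kcal/mol in electronic energy and 16.3 kcal/mol in free energy. The entropy term alone comes to +12.7 kcal/mol: at the saddle point two molecules move as one unit, and free motion has turned into vibration. Four in five corrections among 34 counted steps of this class fall between +12.7 kcal/mol and +14.2 kcal/mol; the median is +13.3 kcal/mol; the step told here lies inside that range. With 13.3 kcal/mol added, the electronic barrier met the barrier in free energy within 0.9 kcal/mol in at least four of five counted steps; the same serves for a further step of the class. Here: 16.3 kcal/mol by the sum, 16.3 kcal/mol by the calculation: 0.0 kcal/mol apart, inside the margin.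

How often such an estimate holds was counted on some computed cases of the class; for further cases it may hold less often.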